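In `C[C:9](C)=[S+:7][O-:2]`, a sulfine, two methyl groups sit on C9, and C9 is doubly bonded to S7. S7 carries O2, with a positive formal charge drawn on S7 and a negative one on O2. In `C[C:8]#[C:3]Br` a methyl group sits on C8 and a bromine atom on C3, and a triple bond joins these two carbons. Each carbon of the triple bond carries one substituent, so methyl and bromine tell the two ends of the alkyne apart.

What joins to what? The reaction as drawn is `C[C:9](C)=[S+:7][O-:2].C[C:8]#[C:3]Br>>C[C:9]1(C)[S:7][O:2][C:3](Br)=[C:8]1C`. The sulfine presents three atoms in a row, C9, S7 and O2, and the alkyne adds its two carbons across the ends of that row. C9 meets C8, the alkyne carbon with the methyl group, and O2 meets C3, the alkyne carbon with the bromine.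

What does the product look like? In `C[C:8]1=[C:3](Br)[O:2][S:7][C:9]1(C)C` a ring of five atoms runs C9, S7, O2, C3, C8 and back to C9. Both methyl groups stay on C9, which is now a ring carbon with four single bonds. C8 keeps its methyl group, C3 keeps its bromine, and a double bond joins them. Neither S7 nor O2 carries a formal charge as drawn here.

Which bonds take part? C9-C8 and O2-C3 form in the same step. C9-S7 drops to a single bond, and C8-C3 drops to a double bond. S7-O2 is drawn as a single bond on both sides of the arrow. At the saddle point the reacting atoms form a ring of five atoms: C9, S7, O2, C3 and C8.

How high is the climb to that saddle point?

Energies are electronic, at B3LYP-D3(BJ)/def2-SVP; the barrier is counted from the complex of the two partners; each number in a solvent rests on single points at the gas-phase geometries and is set against the gas phase; 0.5 kcal/mol or less counts as about the same. For this step the calculation finds a barrier of 22.3 kcal/mol in the gas phase. In acetonitrile the conductor-like model raises the barrier by 1.9 kcal/mol and SMD raises it by 1.0 kcal/mol. In toluene the conductor-like model raises the barrier by 1.0 kcal/mol and SMD raises it by 0.5 kcal/mol: the second counts as about the same as in the gas phase. In the conductor-like model the barrier comes out 0.9 kcal/mol higher in acetonitrile than in toluene.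

Charges are IAO charges. The labelled atoms are C9, S7 and O2 of the sulfine and C8 and C3 of the alkyne, and at them C9-C8 and O2-C3 form, C9-S7 drops to a single bond and C8-C3 drops to a double bond. At the transition state the labelled atoms bear 0.41 e less charge, signs aside, than at the reactant end of the path. In every 100 steps computed alike whose labelled atoms bear over 0.10 e less charge, signs aside, at the transition state, acetonitrile in the conductor-like model lowers the barrier in 30, raises it in 35 and leaves it about the same in 35: this step belongs to the 35 with the higher barrier; in SMD acetonitrile raises this step's barrier. The def2-SVP basis is too small for the bonds of oxidised sulfur. This step's gas-phase barrier is better taken from ωB97M-V/def2-TZVP, which on the same geometries gives 29.8 kcal/mol.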